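Let us start with what is drawn on the board. Our boron compound is `CO[B:8](OC)[CH2:1]/[CH:6]=[CH:3]/Cl`: B8 carries two methoxy groups and the methylene carbon C1, C1 is joined to C6, C6 is double-bonded to C3, and C3 bears the chlorine, trans across that double bond. Its partner is the aldehyde `FC(F)C[CH:2]=[O:5]`: the carbonyl carbon C2 is double-bonded to O5 and bears a hydrogen and a difluoroethyl chain. So the chlorine sits on one reacting carbon and the fluorinated chain on the other.

What has to happen? We write the whole change on the board as `CO[B:8](OC)[CH2:1]/[CH:6]=[CH:3]/Cl.FC(F)C[CH:2]=[O:5]>>CO[B:8](OC)[O:5][C@@H:2](CC(F)F)[C@@H:3](Cl)[CH:6]=[CH2:1]`. C3-C2 forms, B8-O5 forms and C1-B8 breaks. C6-C1 rises to a double bond, C3-C6 drops to a single bond, and O5-C2 drops to a single bond. All of this belongs to each of our four paths, and in each of them the reacting atoms form a ring of six atoms. We tell the paths apart by the shape of that ring and by the product. Path 1 is a chair and leads to `[CH2:1]=[CH:6][C@H:3](Cl)[C@H:2](CC(F)F)[O:5][B:8](OC)OC`. Path 2 is a chair and leads to `[CH2:1]=[CH:6][C@H:3](Cl)[C@@H:2](CC(F)F)[O:5][B:8](OC)OC`. Path 3 is a boat and leads to `[CH2:1]=[CH:6][C@@H:3](Cl)[C@@H:2](CC(F)F)[O:5][B:8](OC)OC`. Path 4 is a boat and leads to `[CH2:1]=[CH:6][C@@H:3](Cl)[C@H:2](CC(F)F)[O:5][B:8](OC)OC`. The four products share their connectivity and, as drawn, differ at the two stereocentres C2 and C3. The first and third are mirror images, as are the second and fourth, but the hand drawn is arbitrary, since each path gives both enantiomers.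

What should the structures alone tell us? The forecaster mistook path 1 for the relaxed chair with the difluoroethyl group pseudo-equatorial, though its drawn product requires that group to be pseudo-axial. The forecaster reasoned, again mistakenly, that path 2 would force that group pseudo-axial against a methoxy group on boron, though its drawn product requires the difluoroethyl group to be pseudo-equatorial. That supposed pseudo-axial arrangement should cost some energy and should keep the staggered chair framework. The two boats should suffer eclipsing across the forming ring. Path 3 would still keep the group in the roomier orientation. Path 4 would add to the eclipsing a group pointing into the boron ligands. The forecaster expected that the barriers would rise from path 1 through path 2 and path 3 to path 4.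

We need our yardstick here: energies are given in electronic energy at ωB97M-V/def2-TZVP//B3LYP-D3(BJ)/def2-SVP in the gas phase, unless something else is named, and a barrier is counted from the separated molecules. As for the four barriers in the calculation, the blind forecast that the barriers would rise in the order path 1, path 2, path 3 and path 4 does not hold: in rising order of the barrier in electronic energy above the separated molecules at ωB97M-V/def2-TZVP//B3LYP-D3(BJ)/def2-SVP in the gas phase: path 2, 4.9 kcal/mol; path 1, 7.2 kcal/mol; path 3, 11.5 kcal/mol; path 4, 13.6 kcal/mol.

We set the two chairs side by side: the barrier in electronic energy above the separated molecules at ωB97M-V/def2-TZVP//B3LYP-D3(BJ)/def2-SVP in the gas phase of path 1 lies 2.3 kcal/mol above that of path 2. Path 2 is favoured over path 1, of the paths computed. For the boat of path 3, the barrier in electronic energy above the separated molecules at ωB97M-V/def2-TZVP//B3LYP-D3(BJ)/def2-SVP in the gas phase of path 3 lies 6.6 kcal/mol above that of path 2. For the boat of path 4, the barrier in electronic energy above the separated molecules at ωB97M-V/def2-TZVP//B3LYP-D3(BJ)/def2-SVP in the gas phase of path 4 lies 8.7 kcal/mol above that of path 2.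

Where do the four products lie? In the calculation, in rising order of the reaction energy in electronic energy between the separate, relaxed molecules of the two sides at ωB97M-V/def2-TZVP//B3LYP-D3(BJ)/def2-SVP in the gas phase: path 1, -46.3 kcal/mol, and path 3, -46.3 kcal/mol, and path 2, -46.2 kcal/mol, and path 4, -46.2 kcal/mol, about the same.

Now we look inside the transition states, and we need one convention: the charges are IAO charges and the bond orders are of Wiberg's kind, in the IAO basis, at B3LYP-D3(BJ)/def2-SVP. We start with B8-O5, the new boron-oxygen bond: in rising order of the share of its change in bond order that B8-O5 has made at the transition state: path 2, 58%, and path 1, 59%, and path 4, 63%, about the same; path 3, 69%. Now C1-B8, the bond that breaks: in rising order of the share of its change in bond order that C1-B8 has made at the transition state: path 2, 27%, and path 1, 28%, and path 4, 32%, about the same; path 3, 40%. On the new carbon-carbon bond in the chairs, C3-C2 stands at 28% of its change in bond order at the transition state of path 2, and C3-C2 stands at 28% of its change in bond order at the transition state of path 1. In the boats, C3-C2 stands at 31% of its change in bond order at the transition state of path 3, and C3-C2 stands at 30% of its change in bond order at the transition state of path 4.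

We can now read each path on its own. At the transition state of path 2, C3-C2 is less advanced than B8-O5, and at the transition state of path 2, C1-B8 is less advanced than B8-O5. At the transition state of path 1, B8-O5 is further along than C3-C2, and at the transition state of path 1, B8-O5 is further along than C1-B8. B8-O5 is further along than C3-C2 at the transition state of path 3, and B8-O5 is further along than C1-B8 at the transition state of path 3. At the transition state of path 4, C3-C2 is less advanced than B8-O5, and at the transition state of path 4, C1-B8 is less advanced than B8-O5. C1-B8 and C3-C2 are about equally far along at the transition state of path 4.

And where does each saddle point stand along its path? The transition state of path 2 is early, and the transition state of path 1 is early. The transition state of path 3 is central, and the transition state of path 4 is central.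

Let us put the charges on the board too. At the carbonyl carbon the chairs show C2 with a charge of 0.21 e at the transition state of path 2 and C2 with a charge of 0.22 e at the transition state of path 1. The boats show C2 with a charge of 0.19 e at the transition state of path 3 and C2 with a charge of 0.21 e at the transition state of path 4. At boron the chairs have B8 with a charge of 0.49 e at the transition state of path 2 and B8 with a charge of 0.48 e at the transition state of path 1. The boats have B8 with a charge of 0.50 e at the transition state of path 3 and B8 with a charge of 0.49 e at the transition state of path 4.

One more look at the energies closes our session at the board. The calculation also holds a barrier of -1.2 kcal/mol in electronic energy above the separated molecules at B3LYP-D3(BJ)/def2-SVP in the gas phase on path 2. Beside it stands a barrier of 0.1 kcal/mol in electronic energy above the separated molecules at B3LYP-D3(BJ)/def2-SVP in the gas phase on path 1. Then we write down a barrier of 2.9 kcal/mol in electronic energy above the separated molecules at B3LYP-D3(BJ)/def2-SVP in the gas phase on path 3. Then comes a barrier of 6.7 kcal/mol in electronic energy above the separated molecules at B3LYP-D3(BJ)/def2-SVP in the gas phase on path 4.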